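Take the step as drawn: `C/[N:5]=[N+:4](\C)[N-:3]C(=O)C(F)(F)F.C[C:6]#[C:1]c1ncco1>>C[N:5]1[N:4](C)[N:3](C(=O)C(F)(F)F)[C:1](c2ncco2)=[C:6]1C`. In the three-nitrogen molecule, N3 carries the negative charge and a trifluoroacetyl group, N4 carries the positive charge and a methyl group, and N5 carries a methyl group of its own. In the alkyne, C6 bears a methyl group, and C1 bears a five-membered ring holding one oxygen and one nitrogen, joined through the ring carbon that lies between those two atoms. As drawn, from left to right, this step is a 1,3-dipolar cycloaddition of an azimine to an alkyne.

The labels say which ends meet: N5 goes to C6, the carbon with the methyl group, and N3 goes to C1, the carbon with the ring. N5-C6 forms as a new bond, and so does N3-C1. N5-N4 drops to a single bond. C6-C1, a triple bond on the left, stands as a double bond on the right. The product as drawn has a five-membered ring of three nitrogens and two carbons, with the trifluoroacetyl group still on a ring nitrogen.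

A chemist reading this calculation has two open questions. How high is the saddle point on the way to that ring? And how far does the number differ from one level to the next?

The saddle point and the minima on both sides were optimised at B3LYP-D3(BJ)/def2-SVP. Every other level here is a single point on those geometries. Unless something else is named, an energy here is an electronic energy at B3LYP-D3(BJ)/def2-SVP in the gas phase, and a barrier is counted from the complex of the two partners. The starting figure is a barrier in electronic energy above the complex of the two partners at B3LYP-D3(BJ)/def2-SVP in the gas phase that comes to 24.4 kcal/mol. The whole step comes with a reaction energy of -43.0 kcal/mol in electronic energy between the minima at the two ends of the path at B3LYP-D3(BJ)/def2-SVP in the gas phase.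

Now keep the structures and swap the method, beginning with M06-2X/def2-TZVP. This single point yields a barrier in electronic energy above the complex of the two partners at M06-2X/def2-TZVP//B3LYP-D3(BJ)/def2-SVP in the gas phase that comes to 28.4 kcal/mol. Its figure for the whole step is a reaction energy of -41.3 kcal/mol in electronic energy between the minima at the two ends of the path at M06-2X/def2-TZVP//B3LYP-D3(BJ)/def2-SVP in the gas phase. Set against B3LYP-D3(BJ)/def2-SVP, M06-2X/def2-TZVP//B3LYP-D3(BJ)/def2-SVP raises the barrier, counted from the complex of the two partners, by 4.0 kcal/mol, both in electronic energy in the gas phase.

The remaining level to read is ωB97X-D/6-311+G(d,p). This single point brings a barrier in electronic energy above the complex of the two partners at ωB97X-D/6-311+G(d,p)//B3LYP-D3(BJ)/def2-SVP in the gas phase that comes to 28.2 kcal/mol. For the whole step it has a reaction energy of -43.4 kcal/mol in electronic energy between the minima at the two ends of the path at ωB97X-D/6-311+G(d,p)//B3LYP-D3(BJ)/def2-SVP in the gas phase. Set against B3LYP-D3(BJ)/def2-SVP, ωB97X-D/6-311+G(d,p)//B3LYP-D3(BJ)/def2-SVP raises the barrier, counted from the complex of the two partners, by 3.8 kcal/mol, both in electronic energy in the gas phase.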